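`CO/[C:8]([CH:2]=[O:3])=[C:1](\C)[CH3:9]`

What can be trusted before any number? Only the drawing. C8 carries a methoxy group and is double-bonded to C1. C8 also carries the aldehyde carbon C2, which holds O3. C1 bears two methyl groups, and C9 is one of them, with H9 among its hydrogens. The reaction as drawn is `CO/[C:8]([CH:2]=[O:3])=[C:1](\C)[CH3:9]>>CO/[C:8](=[CH:2]/[OH:3])[C:1](C)=[CH2:9]`. As drawn, from left to right, this step is a [1,5] sigmatropic shift of hydrogen from a methyl group, cis to the carbonyl group, to the oxygen of an enone or enal, giving a dienol. H9 leaves C9, and a new bond to O3 forms. C9-C1 rises to a double bond, and C8-C2 rises to a double bond. C1-C8 drops to a single bond, and C2-O3 drops to a single bond.

The forecaster reasoned that the step would run uphill, since a conjugated aldehyde carbonyl should be worth more than an enol hydroxyl on a diene. It reasoned that an uphill step should have a late transition state with H9 largely transferred. The forecaster mistakenly judged the methyl carbon-hydrogen bond at C9 to be strong and unactivated, though that bond is allylic and so activated. It expected the supposed strength of that bond to push the barrier up, and it expected the uphill climb to push it further. The forecaster expected H9-C9 to break and H9-O3 to form in step, through a single transition state with no intermediate.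

Each of those claims needs checking against the calculation. In what follows, energies are given in electronic energy at B3LYP-D3(BJ)/def2-SVP in the gas phase and a barrier is counted from the minimum at the reactant end of the path, unless something else is named. Throughout, the bond orders are of Wiberg's kind, in the IAO basis.

Where does H9 stand between C9 and O3 in the calculation? The point at 1% of the stretch of the path in which the bonds change has an electronic energy at B3LYP-D3(BJ)/def2-SVP in the gas phase of 11.9 kcal/mol above the minimum at the reactant end of the path, with 1.82 Å for H9-O3 (bond order 0.05), 1.10 Å for H9-C9 (0.88). Where on the way does the transition state come? The transition state comes at 42% of the stretch of the path in which the bonds change. And its place as judged by the bonds? The blind forecast that the transition state would be late does not hold: the two forming and breaking bonds have made 53% of their change in bond order at the transition state, on average: by that measure (under 40% early, over 60% late) it is central; where it lies on the way, in per cent of the stretch, is another measure.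

How high must H9 be carried on its way from C9 to O3? In the calculation the climb comes out as a 32.7 kcal/mol barrier at ωB97M-V/def2-TZVP//B3LYP-D3(BJ)/def2-SVP in the gas phase, in electronic energy, above the minimum at the reactant end of the path. Beside it stands a 29.5 kcal/mol barrier at B3LYP-D3(BJ)/def2-SVP in the gas phase, in electronic energy, above the minimum at the reactant end of the path. The blind forecast of 40.0 kcal/mol for the barrier in electronic energy above the minimum at the reactant end of the path at B3LYP-D3(BJ)/def2-SVP in the gas phase lies 10.5 kcal/mol over the calculated value.

Does H9-C9 go in step with H9-O3 at the transition state? At the transition state, H9-C9 and H9-O3 are about equally far along. And across the stretch, where is each bond at its midpoint? H9-C9 is half changed at 39% of the stretch of the path in which the bonds change, and H9-O3 is half changed at 41% of that stretch. On their sequence, the blind forecast that the two bonds would change together along the path is left without a verdict here.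

Does any intermediate hide between C9 and O3? The forecast that the path would run in one stage holds: the path runs in one stage.

Beyond the transition state, what has become of H9-O3 and H9-C9? The point at 51% of the stretch of the path in which the bonds change has an electronic energy at B3LYP-D3(BJ)/def2-SVP in the gas phase of 27.0 kcal/mol above the minimum at the reactant end of the path, with 1.10 Å for H9-O3 (bond order 0.59), 1.53 Å for H9-C9 (0.26). The point at 51% of that stretch is not the path's end: its energy stands 14.8 kcal/mol above the minimum at the product end of the path. The step carries a reaction energy of 12.2 kcal/mol at B3LYP-D3(BJ)/def2-SVP in the gas phase, in electronic energy, between the minima at the two ends of the path.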